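When the acetoxymethyl member, `CC(=O)OC[CH2:6][C:1](=[O:3])[N-:7][N+:4](C)(C)C>>CC(=O)OC[CH2:6][N:7]=[C:1]=[O:3].C[N:4](C)C`, is set beside the propyl member, `CCC[CH2:6][C:1](=[O:3])[N-:7][N+:4](C)(C)C>>CCC[CH2:6][N:7]=[C:1]=[O:3].C[N:4](C)C`, what does the one changed group do to the barrier?

Read from the drawn structures, the two reactants share everything around the reacting atoms. C1 carries O3 and the negatively charged N7, N7 is bonded to the positively charged N4 with its three methyl groups, and C6 is bonded to C1. On the way to the products, C6-C1 breaks, N7-N4 breaks and C6-N7 forms, while C1-N7 rises to a double bond. The carbon C6 thus moves from C1 to N7, and the amine `CN(C)C` departs. The acetoxymethyl member ends in `CC(=O)OCCN=C=O`, the propyl member in `CCCCN=C=O`.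

The variation sits directly on C6, an atom that loses one bond and gains another: it holds a propyl group in one member and an acetoxymethyl group in the other. How high is the barrier in each member? And at each transition state, how do the bonds at C6 stand relative to N7-N4?

What follows is electronic energy at ωB97M-V/def2-TZVP on geometries from B3LYP-D3(BJ)/def2-SVP in the gas phase, with each barrier counted from the reactant at its lowest located minimum, wherever nothing else is named. For the barrier, from the propyl member to the acetoxymethyl member the barrier in electronic energy above the reactant at its lowest located minimum at ωB97M-V/def2-TZVP//B3LYP-D3(BJ)/def2-SVP in the gas phase goes up by 3.0 kcal/mol, from 37.2 kcal/mol to 40.2 kcal/mol.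

Now the saddle points, taken member by member. By bond order is meant the Wiberg bond order in the IAO basis, by charge the IAO charge, at B3LYP-D3(BJ)/def2-SVP. The bond that C6 gains comes up for inspection here: how does C6-N7 stand against the departing N7-N4? At the transition state of the propyl member, C6-N7 is less advanced than N7-N4, and N7-N4 is further along than C6-N7 at the transition state of the acetoxymethyl member. Then the bond that C6 loses: how does C6-C1 stand against that same N7-N4? At the transition state of the propyl member, N7-N4 is further along than C6-C1, and at the transition state of the acetoxymethyl member, N7-N4 is further along than C6-C1.

What charge does C6, the carrier of the changed group, hold at the saddle point? The charge on C6 at the transition state of the acetoxymethyl member, -0.22 e, is more negative than that at the transition state of the propyl member, -0.19 e. And where on the path does the saddle point lie? The transition state is central in both members. Turning to the remaining measures at the saddle point, the two members are about the same in the mean share of their change in bond order that the three forming and breaking bonds have made, the charge on C1, the charge on N7, the charge on N4 and the synchronicity, all at the transition state.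

How do the two reactions end, once the amine and its partner have separated? The reaction energy in electronic energy between the separate, relaxed molecules of the two sides at ωB97M-V/def2-TZVP//B3LYP-D3(BJ)/def2-SVP in the gas phase for the acetoxymethyl member, -12.5 kcal/mol, is higher than that for the propyl member, -14.6 kcal/mol.

One question remains on the barrier: how does the pair look on the method that supplied the geometries? The barrier in electronic energy above the reactant at its lowest located minimum at B3LYP-D3(BJ)/def2-SVP in the gas phase for the propyl member, 33.3 kcal/mol, is lower than that for the acetoxymethyl member, 35.8 kcal/mol.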